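How does the azomethine ylide `[CH2-]/[N+](C)=C/C(C)=O` add to the alkene `C/C=C/C=O`, and how high is the barrier on the way?

Good question; let us take it slowly, from the structures onward. At the reactant end of the path the two molecules stand as drawn, and the reaction reads `CC(=O)/[CH:4]=[N+:7](\C)[CH2-:8].C/[CH:9]=[CH:6]/C=O>>CC(=O)[C@@H:4]1[N:7](C)[CH2:8][C@H:6](C=O)[C@H:9]1C`. The step drawn here, read from left to right, is a 1,3-dipolar cycloaddition of an azomethine ylide to an alkene.

Read the left side atom by atom. In the ylide, C4 carries the acetyl group and is double-bonded to N7. N7 carries a methyl group and the formal positive charge, and it is also joined to C8, a methylene end with the formal negative charge. In the alkene, C9 carries a methyl group, C6 carries the formyl group, and the two are joined by the double bond.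

Now read the right side, `CC(=O)[C@H:4]1[C@H:9](C)[C@@H:6](C=O)[CH2:8][N:7]1C`. It is a five-membered ring with one nitrogen in it. Comparing the two sides, C4 has a new bond to C9 and C8 has a new bond to C6. So two bonds form, C4-C9 and C8-C6, and C9-C6 drops to a single bond, as does C4-N7. The substituents keep their atoms: the acetyl group stays on C4, the methyl group on N7, the methyl group on C9 and the formyl group on C6. The transition state on this path has the endo shape, with the formyl group as the reference group.

What the drawing leaves open is the height of the barrier and the place of the transition state on the path, and for those we need the calculation. The level is B3LYP-D3(BJ)/def2-SVP in the gas phase, the energies are given in electronic energy and a barrier is counted from the complex of the two partners, unless something else is named. Bond orders are Wiberg bond orders in the IAO basis and charges are IAO charges.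

Keep your eye on the ends of the two new bonds. Look at the pairs C4 and C9, C8 and C6: once 1% of the stretch of the path in which the bonds change lies behind, the electronic energy at B3LYP-D3(BJ)/def2-SVP in the gas phase has come to 1.2 kcal/mol above the complex of the two partners; C4-C9 measures 2.67 Å (bond order 0.12), C8-C6 measures 2.79 Å (0.06).

Where does the transition state lie? The transition state lies at 38% of the stretch of the path in which the bonds change.

How high does it stand? The calculation finds a barrier that comes to 4.5 kcal/mol in electronic energy above the complex of the two partners at B3LYP-D3(BJ)/def2-SVP in the gas phase. Beside it stands a barrier that comes to 5.0 kcal/mol in electronic energy above the complex of the two partners at ωB97M-V/def2-TZVP//B3LYP-D3(BJ)/def2-SVP in the gas phase.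

Is that transition state early or late? Early or late is judged here by the bond orders: on average the two forming bonds have come 30% of their way at the transition state (early under 40%, late over 60%), which makes it early; the place on the way, in per cent of the stretch, is a second measure. The path has a single stage.

Now return to C4-C9 and C8-C6: once 98% of the stretch of the path in which the bonds change lies behind, the electronic energy at B3LYP-D3(BJ)/def2-SVP in the gas phase has come to 25.9 kcal/mol below the complex of the two partners; C4-C9 measures 1.61 Å (bond order 0.92), C8-C6 measures 1.68 Å (0.87). The point at 98% of that stretch is not the path's end: its energy stands 6.3 kcal/mol above the minimum at the product end of the path. The step has a reaction energy of -32.2 kcal/mol in electronic energy between the minima at the two ends of the path at B3LYP-D3(BJ)/def2-SVP in the gas phase. For steps of this kind the more reliable ωB97M-V/def2-TZVP puts the reaction energy about 9 kcal/mol lower than B3LYP-D3(BJ)/def2-SVP does, which would make it about -41 kcal/mol for this step.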